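`C[C:5]1=[CH:3][CH:2]=[C:7](c2ccc(Cl)cc2)[CH2:6][S:9](=O)(=O)[CH2:1]1`

Take the two bonds C6-S9 and C1-S9 and find them in this step: `C[C:5]1=[CH:3][CH:2]=[C:7](c2ccc(Cl)cc2)[CH2:6][S:9](=O)(=O)[CH2:1]1>>C[C:5](/[CH:3]=[CH:2]\[C:7](c1ccc(Cl)cc1)=[CH2:6])=[CH2:1].O=[S:9]=O`.

As drawn, from left to right, this step is a cheletropic loss of sulfur dioxide from a 2,7-dihydrothiepine 1,1-dioxide to a hexa-1,3,5-triene whose middle double bond is cis along the chain.

What do you have on the left? One molecule, `CC1=CC=C(c2ccc(Cl)cc2)CS(=O)(=O)C1`, built on a seven-membered ring. And on the right? Two molecules: the open-chain triene `C=C(C)/C=C\C(=C)c1ccc(Cl)cc1` and sulfur dioxide, `O=S=O`.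

Start at the sulfur. S9 bears two oxygen atoms and is tied into the ring through C1 and C6, two methylene carbons. What happens to those ties? C6-S9 breaks and C1-S9 breaks, and S9 departs with its oxygens as the second product.

Does any pair of atoms gain a bond it lacked? No, what is new on the product side are three double bonds along the carbon chain. C5-C1 rises to a double bond, which leaves a methylene end at C1. C6-C7 rises to a double bond, with the other methylene end at C6. C2-C3 rises to a double bond in the middle of the chain.

And the ring's two old double bonds? C3-C5 drops to a single bond, and C7-C2 drops to a single bond.

What sits on these carbons? C5 carries a methyl group, C7 carries a para-chlorophenyl group, and C2 and C3 carry one hydrogen each.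

The geometries, the harmonic frequencies and the energies all come from one level, B3LYP-D3(BJ)/def2-SVP in the gas phase; in this class one molecule becomes two; the two reaction energies told here are taken between the separate, relaxed molecules of the two sides, as the product side's energy less the reactant side's; each species counts as an ideal gas at 1 atm, 298.15 K. The electronic reaction energy of this step, 22.3 kcal/mol, becomes 3.8 kcal/mol in free energy: the correction amounts to -18.5 kcal/mol. By itself the entropy term is -15.7 kcal/mol: each of the two products has translation and rotation of its own, where the one reactant had a single share; the remaining -2.8 kcal/mol of the correction comes from zero-point energy and thermal enthalpy. Over 8,144 computed steps of every class in which one molecule becomes two (up to 24 non-hydrogen atoms), around a median of -15.1 kcal/mol, four in five of the corrections lie from -17.1 kcal/mol to -13.3 kcal/mol; a step of an unknown class can go by this: take 15.1 kcal/mol off its electronic reaction energy, give or take 2.0 kcal/mol. That margin comes from the steps counted, most of which lose a small molecule, and does not hold for every class: many steps that split a molecule take off about 18 kcal/mol. Set apart as this class, 137 counted steps show a median correction of -18.0 kcal/mol, with -18.7 kcal/mol to -17.6 kcal/mol for four in five; this step lies inside that range. The class's rule gives a further step's reaction energy in free energy as its electronic reaction energy less 18.0 kcal/mol, give or take 0.7 kcal/mol (how far that range reaches from its median); such a margin covers the correction alone and says nothing of how accurate either reaction energy is. This step by the coarser rule: 7.2 kcal/mol, against 3.8 kcal/mol from the calculation, a gap of 3.4 kcal/mol, outside that rule's margin of 2.0 kcal/mol. By the class's rule the estimate is 22.3 kcal/mol less 18.0 kcal/mol, or 4.3 kcal/mol: a gap of 0.5 kcal/mol to the computed 3.8 kcal/mol, inside that rule's margin of 0.7 kcal/mol; the nearer estimate is the class's.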